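`[Pd:2]([CH2:1][CH2:4]c1c(-c2c3n(c([nH]c2)=O)ccn3)ccc(O)c1)([Cl:3])<-[C:5]1N(C(=C(N1C)C)C)C`

Next to Pd2 sits C1, the end of a chain whose other carbon, C4, carries H4 and a phenol ring, and that ring bears a fused imidazole and pyrimidinone pair on the carbon beside the chain. Here is the step, which turns that chain into a styrene on the metal: `[Pd:2]([CH2:1][CH2:4]c1c(-c2c3n(c([nH]c2)=O)ccn3)ccc(O)c1)([Cl:3])<-[C:5]1N(C(=C(N1C)C)C)C>>[PdH:2]<-1(<-[C:5]2N(C(=C(N2C)C)C)C)([Cl:3])<-[CH:4](c2c(-c3c4n(c([nH]c3)=O)ccn4)ccc(c2)O)=[CH2:1]1`

The origin of both geometries and energies is OrbMol v2, a neural network potential. At the start Pd2 carries a tetramethyl imidazolylidene carbene and chloride. The phenol hydroxyl and the fused pair stay as drawn on both sides of the step, as bystanders to the chemistry. What happens here is the loss of a beta hydrogen from a palladium alkyl to the metal. Keep your eye on C1, C4 and H4, the atoms that matter to us here. By the drawing, Pd2-H4 forms, and C4-H4 breaks; C4 joins Pd2 as part of the bound alkene.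

The drawing leaves a few things open, and they are worth asking before anyone reads the geometry. What holds H4 to the metal before it moves? At the start H4 and C4 are held by Pd2 in an agostic contact, which the drawing omits. And which groups face each other across Pd2 along the way? At the start C1 stands across Pd2 from C5, at the end the former H4 from Cl3, and no rearranged form was computed.

Now walk the geometry, beginning with the atom in motion. C4-H4 is 1.19 Å at the start and 1.63 Å at the saddle point. Pd2-H4 moves from 1.54 Å at the transition state to 1.50 Å at the end. The chain comes next, with the carbon that gives up the hydrogen leading. Pd2-C4 is 2.33 Å at the start and 2.25 Å at the transition state. Pd2-C1 moves from 2.00 Å at the start to 2.12 Å in the transition state and to 2.27 Å at the end. C1-C4 measures 1.40 Å at the transition state, against 1.49 Å at the start and 1.36 Å at the end. The remaining partners on the metal finish the picture. Pd2-C5 goes from 2.14 Å at the start to 2.10 Å at the saddle point and to 2.04 Å at the end. At the start Pd2-Cl3 is 2.37 Å, at the transition state 2.44 Å, at the end 2.50 Å.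

That leaves the energy profile, which you can treat as a first sketch of this step for the team. OrbMol v2 imitates ωB97M-V/def2-TZVPD; a small network taught at that level on like steps corrected its electronic energies. Both energy figures below carry that correction. Counting starts at the first minimum, in gas-phase electronic energy. The hydrogen transfer takes a climb of 2.7 kcal/mol to the saddle point. The path began from a single starting conformer. The end lies at 0.5 kcal/mol against the start, which counts as level. Cautions travel with these figures, and I am passing them on with the profile. In one direction, forward or back, the barrier is near the error of the method. Zero-point energy is not part of the electronic energies, and a hydrogen moves in this step. Please read this profile as a picture of the one step drawn above. The earlier and later steps of the cycle were left out.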